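`C[BH-:5](C)[N+:6](C1OCCO1)=[CH2:2]>>C[B:5](C)[N:6](C1OCCO1)[CH3:2]`

`C[BH-:5](C)[N+:6](C(F)(F)F)=[CH2:2]>>C[B:5](C)[N:6](C(F)(F)F)[CH3:2]`

As drawn, from left to right, either reaction is a hydride shift from boron to carbon in the Lewis adduct of a borane and an imine.

What stays the same in both reactions is the working end of the molecule. Boron B5 carries two methyl groups and the hydrogen H5, and it is bonded to nitrogen N6. N6 is double-bonded to the methylene carbon C2, so the drawing puts a formal plus on nitrogen and a formal minus on boron. In both the 1,3-dioxolan-2-yl member and the trifluoromethyl member the same change happens: H5 goes from boron to carbon. The H5-C2 bond forms, the B5-H5 bond breaks, and C2-N6 drops to a single bond. B5 and N6 stay joined. One group differs, and it sits on N6, the atom between the two that trade H5; it is next to both and attached to neither. In the 1,3-dioxolan-2-yl member that group is a five-membered ring of three carbons and two oxygens, joined through the carbon that stands between the two oxygens. In the trifluoromethyl member it is a single carbon bearing three fluorines. The products are neutral aminoboranes: B5 keeps its two methyl groups and has three neighbours, C2 is now a methyl group on N6, and the varied group stays on nitrogen.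

The zero of both barriers is the reactant at its lowest located minimum; which barrier is the lower is said only for gaps over 1.0 kcal/mol; the level and the medium stay the same throughout: B3LYP-D3(BJ)/def2-SVP, in the gas phase; both kinds of energy are computed on one set of geometries, optimised at B3LYP-D3(BJ)/def2-SVP, with the harmonic frequencies from there; 298.15 K and 1 atm, ideal gas, are the conditions of the free energies.

For the 1,3-dioxolan-2-yl member the barrier in electronic energy is 24.8 kcal/mol, for the trifluoromethyl member it is 18.4 kcal/mol: the two lie 6.4 kcal/mol apart, and the trifluoromethyl member has the lower barrier.

In free energy, the 1,3-dioxolan-2-yl member has a barrier of 22.9 kcal/mol and the trifluoromethyl member one of 17.4 kcal/mol, a gap of 5.5 kcal/mol with the trifluoromethyl member as the lower.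

Between electronic energy and free energy the two barriers move by -1.9 kcal/mol (the 1,3-dioxolan-2-yl member) and -1.0 kcal/mol (the trifluoromethyl member); with its sign, as the trifluoromethyl member's barrier less the 1,3-dioxolan-2-yl member's, the gap reads -6.4 kcal/mol and then -5.5 kcal/mol: a move of 0.9 kcal/mol.

Taking the counted pairs of the class together, 115 pairs of 80 reactions, the same change of the kind of energy moves a barrier by 0.7 kcal/mol in the median and a pair's gap by 0.6 kcal/mol, sizes without sign; eight of ten gaps move by 1.3 kcal/mol or less; among the 75 pairs with a called gap in electronic energy the order is the same in free energy for 66, the other way round for none and too close to call for 9; the count takes in this pair too.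

Where a further pair of the class comes in, the estimate of the gap in free energy is the gap in electronic energy, to within 1.3 kcal/mol in eight cases of ten; a barrier by itself moves by 0.7 kcal/mol in the median, more than a gap (0.6 kcal/mol) but less than twice as far; these numbers are on the change of the kind of energy alone, not on how true the harmonic treatment is.

With 0.9 kcal/mol, the move of this pair's gap lies within the allowance of 1.3 kcal/mol; the pair's order holds: the trifluoromethyl member has the lower barrier in electronic energy and in free energy.

How often such an estimate holds was counted on some computed cases of the class; for further cases it may hold less often.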